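Start with what sits on the reacting atoms in `Clc1ccc([C:7]#[N+:6][S-:4])cc1.[CH:5]#[CH:1]>>Clc1ccc(-[c:7]2[n:6][s:4][cH:1][cH:5]2)cc1`. As drawn, from left to right, this step is a 1,3-dipolar cycloaddition of a nitrile sulfide to an alkyne. In the first molecule, C7 carries a benzene ring with a chlorine para to the point of attachment, and a triple bond joins C7 to N6 as drawn. N6 is bonded to S4 and to nothing else beyond C7. N6 bears the formal positive charge and S4 the formal negative charge, leaving the molecule neutral overall. The second molecule is acetylene: C1 and C5 are joined by a triple bond, each carries one hydrogen, and neither end bears a substituent. The new bond C7-C5 forms at the carbon that bears the aryl group, and the new bond S4-C1 forms at the sulfur end. The product is an isothiazole, with a five-membered ring. Its ring runs from C7 through N6, S4, C1 and C5 back to C7. C7-N6 and C5-C1, triple bonds on the left, are ring bonds on the right. The product shows no formal charges.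

Nothing was optimised in a solvent model: the gas-phase geometries are kept, and the energy in such a model is computed on them as they are; all barriers rest on electronic energies from B3LYP-D3(BJ)/def2-SVP; each barrier stands above the separated molecules. For this step the calculation gives a barrier of 6.4 kcal/mol in the gas phase and of 7.7 kcal/mol in a conductor-like polarizable continuum model of toluene; that makes a shift of +1.3 kcal/mol. Looking at all 413 counted steps of this class, the shift of the barrier has +1.3 kcal/mol as its median and +1.0 kcal/mol to +2.0 kcal/mol as the span of eight in ten; this step belongs to those counted and lies within that span. If a further step of this class is in question, the estimate of the barrier in the conductor-like model of toluene is the value in the gas phase plus 1.3 kcal/mol, in most cases within 0.7 kcal/mol (so far does the span reach from its median); no error of a continuum model is in that margin, only the spread of the shift; at 0.7 kcal/mol the margin is over half of the median's 1.3 kcal/mol: the rule says which way the barrier shifts rather than how far. For the step at hand, 6.4 kcal/mol plus 1.3 kcal/mol gives 7.7 kcal/mol, the very value computed in the conductor-like model of toluene, to the tenth; with nothing added the gap would be 1.3 kcal/mol.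

How often such an estimate holds was counted on some computed cases of the class; for further cases it may hold less often.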